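The groups at the reacting atoms can be read from the two sides of the step, `C[C:8](=[O:6])[N:2](C)[Si:9](C)(C)C(F)F` on the left and `C/[C:8]([O:6][Si:9](C)(C)C(F)F)=[N:2]\C` on the right.

As drawn, from left to right, this step is a 1,3-shift of a silyl group from nitrogen to oxygen.

What is the molecule on the left? It is an amide. C8 carries a methyl group and a double bond to O6, and a single bond joins it to N2. N2 carries a methyl group of its own, and its third bond runs to Si9. Si9 bears two methyl groups and a difluoromethyl group.

What is the molecule on the right? It is a silyl imidate, an isomer of the amide. C8 carries a methyl group, a double bond to N2 and a single bond to O6. N2 has its double bond to C8 and a single bond to a methyl group. O6 has two single bonds, and they link C8 to Si9.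

Which bonds differ between the two sides? Si9-O6 forms and Si9-N2 breaks. Between the same atoms of the amide unit, N2-C8 rises to a double bond, and C8-O6 drops to a single bond.

The comparison is of electronic energies in the gas phase; only the level of the energy changes: the geometries are those of B3LYP-D3(BJ)/def2-SVP; reaction energies are differences between the reactant and the product, each at its lowest located minimum.

For this step the calculation gives a reaction energy of 6.2 kcal/mol at B3LYP-D3(BJ)/def2-SVP and of 3.4 kcal/mol at B3LYP-D3(BJ)/def2-TZVP; that is a shift of -2.8 kcal/mol.

In this class, with 198 steps counted, the median shift is -1.7 kcal/mol and eight of ten fall between -2.3 kcal/mol and -1.5 kcal/mol; this step is among those counted and lies under that span.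

For a further step in this class, the reaction energy at B3LYP-D3(BJ)/def2-TZVP is estimated as the one at B3LYP-D3(BJ)/def2-SVP less 1.7 kcal/mol; the margin is 0.6 kcal/mol, as far as that span reaches from the median; what the margin covers is the shift's spread among the counted steps, not the error of either level.

Worked on this step, 6.2 kcal/mol less 1.7 kcal/mol makes 4.5 kcal/mol; at B3LYP-D3(BJ)/def2-TZVP the calculation gives 3.4 kcal/mol; the difference, 1.1 kcal/mol, is outside the margin.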